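We put the structure on the board: `C[O:4][c:5]1ccc[cH:3][c:9]1-[c:7]1[n:1]nc2sc(-c3ccoc3)[n:8][n:6]21`. The furan ring is our starting end, and one of its carbons links to the carbon between the sulfur and N8 in a five-membered ring. That ring shares the edge from N6 to a neighbouring carbon with a second five-membered ring, and the second ring runs on through a further nitrogen and N1 to C7. At C7 we meet a single bond, C9-C7, into a benzene ring, and this bond is the moving part. Past C5 sit O4 and its methyl group, the other end of the drawing. The motion is a biaryl-type turn through the plane. Of the four atoms beside the axis, N6 belongs to a fused ring, N1 is bare, C5 bears a methoxy group and C3 bears a hydrogen. In the flat form C5 lines up with N1, and C3 with N6. Now for the tool behind our numbers. The origin of the energies and geometries is the neural network potential OrbMol v2.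

The forecaster reasoned that conjugation across C9-C7 favoured a flat arrangement only weakly, since the fused ring was already electron-poor and its outer angles splayed away from the ortho neighbours. In the flat form, the forecaster saw the methoxy oxygen facing the lone pair of N1, a pair of electron-rich atoms at short range, and took that repulsion as the main penalty. On the other edge, the hydrogen on C3 appeared to lie near the lone pair of N8, a mildly attractive contact that helped resist a full twist. The methoxy group was judged to stay in the plane of its own ring with its methyl pointing away from the bond, adding little bulk. The opposite flat form looked worse to the forecaster, since the oxygen there met the bridgehead region and the lone pair of N8. The forecaster therefore settled on a moderate twist at the minimum, well short of a right angle, and on a modest barrier for the passage through the plane.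

With that forecast on the board, we turn to the calculated path. The potential stands in for ωB97M-V with def2-TZVPD. What does the path do to the rings? The angle between the two ring planes moves from about 45° through 0° at the top to about 45°. For the twist at the start the guess was 40°, about 5° too narrow. We stand at the crest now and read its geometry. At the top the torsion angle C5-C9-C7-N6 comes to 180°. What happens at the hinge itself? C9-C7 keeps the value 1.47 Å from start to end, and the angle C9-C7-N1 is 128° at all three points. And what do we find at each edge of the crest? Where C5 passes N1, O4···N1 closes to 2.67 Å at the top. On the edge where C3 faces N6, the closest contact at the top is H3···N8 at 2.24 Å. What does the whole passage cost? Barriers count from the starting minimum, in gas-phase electronic energy. The path takes a climb of 1.4 kcal/mol to the saddle point. The barrier belongs to one initial conformer. The guess for the barrier, 3.0 kcal/mol, ended up 1.6 kcal/mol too high. We finish by comparing the two ends of the path. The end minus the start is 0.0 kcal/mol, too little to call one the lower. A second flat form, C5 beside N6, was left out.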